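What happens to the bonds in the step `O=[C:4]=[CH:2]F.C[C:8]1=[CH:3]C1>>C[C@:8]12C[C@H:3]1[C:4](=O)[C@@H:2]2F`, and how high is its barrier?

Bonds C2-C8 and C4-C3 have to be made. C2-C4 drops to a single bond, and C3-C8 drops to a single bond. The ketene `O=[C:4]=[CH:2]F` is a chain of oxygen, C4 and C2: C4 carries a double bond to oxygen and a double bond to C2, and C2 carries the fluorine and one hydrogen. The cyclopropene `C[C:8]1=[CH:3]C1` has a three-membered ring of C8, C3 and an unlabelled methylene carbon; its double bond is C3-C8, C8 carries the methyl group and C3 carries one hydrogen. The product `C[C@:8]12C[C@H:3]1[C:4](=O)[C@@H:2]2F` keeps that three-membered ring, now with C3-C8 as a single bond, and adds a four-membered ring of C2, C8, C3 and C4. The two rings share C3-C8. The pairing as drawn is this: C2, the fluorine-bearing end of the ketene, goes to C8, the methyl-bearing ring carbon, and C4 goes to C3. The carbon-oxygen double bond at C4 stands unchanged, so C4 is the ketone carbon of the product, flanked by C2 and C3. C4 has two neighbours in the ketene and three in the product; C2, C3 and C8 each have three in the reactants and four in the product. No atom leaves: the product holds exactly the atoms of the two reactants. C2 and C3 each keep their one hydrogen, and the methylene carbon and the methyl group stay as they are. The product as drawn has three stereocentres: C8, C3 and C2.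

Energies are electronic, at B3LYP-D3(BJ)/def2-SVP; the barrier is counted from the complex of the two partners; each number in a solvent rests on single points at the gas-phase geometries and is set against the gas phase; 0.5 kcal/mol or less counts as about the same. The calculation finds a barrier of 7.2 kcal/mol in the gas phase for this step. In the product, the fluorine on C2 and the methyl group on C8 stand on neighbouring atoms of the four-membered ring. With the conductor-like model, acetonitrile lowers the barrier by 3.5 kcal/mol; toluene lowers it by 1.8 kcal/mol. With SMD, acetonitrile lowers the barrier by 3.5 kcal/mol; toluene lowers it by 1.7 kcal/mol. The conductor-like model and SMD lie within 0.5 kcal/mol of each other in the barrier, for each solvent. By charge is meant the IAO charge. The labelled atoms are C2, the ketene carbon bearing fluorine; C4, the ketene carbon bearing oxygen; C3, the ring carbon bearing hydrogen; and C8, the ring carbon bearing the methyl group; at them C2-C8 and C4-C3 form, C2-C4 drops to a single bond and C3-C8 drops to a single bond. At the transition state the labelled atoms bear about as much charge, signs aside, as at the reactant end of the path. In every 100 steps computed alike whose labelled atoms bear about as much charge, signs aside, at the transition state, acetonitrile in the conductor-like model lowers the barrier in 51, raises it in 16 and leaves it about the same in 33: this step belongs to the 51 with the lower barrier; in SMD acetonitrile lowers this step's barrier.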